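Look at the two structures with me, with no number in hand. The reactant is `COC[C@H](N)N(C)N` and the product is `CO[C@H](N)CN(C)N`. With labels on the reacting atoms the step reads `C[O:3][CH2:2][C@H:6](N)[N:8](C)N>>C[O:3][C@H:6](N)[CH2:2][N:8](C)N`. What has to happen? The methoxy oxygen O3 sits on the methylene carbon C2 and ends up on C6. The hydrazine nitrogen N8 sits on C6 and ends up on C2. C2 and C6 are neighbours, and the two heteroatoms swap places across the bond that joins them.

The forecaster pictured this swap as a double shift through one four-centre arrangement. It reasoned that each migrating heteroatom would have to keep two partial bonds at once. It reasoned also that the electrons of the two carbon-heteroatom bonds would have to pass each other across the carbon-carbon bond, and that no surrounding medium could help a charge-separated alternative. The forecaster concluded that the climb should cost well beyond what a simple ionic step costs. The forecaster thought that the amino group on C6 could soften this by donating into C6 while N8 departs.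

Where on the path would the top lie? The forecaster argued that all four changing bonds are carbon-heteroatom single bonds of one kind. It reasoned that reactant and product, as constitutional isomers, should be close in stability, so that the transition state should be central. For the bridging oxygen the forecaster expected roughly equal distances to the two carbons. It expected the breaking bond to be a touch shorter than the forming one, since the amino-stabilised C6 could wait for the oxygen while N8 leaves.

Now to the calculation, and you start with geometry. The reacting atoms C2, O3, C6 and N8 form a ring of four atoms at the saddle point. Take the oxygen's old bond. The optimised structures have a C2-O3 distance of 1.41 Å at the reactant end of the path and a C2-O3 distance of 1.91 Å at the transition state. On that stretched bond, the forecast of 1.93 Å for C2-O3 is 0.02 Å longer than the calculated value and counts as a hit.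

And the oxygen's new bond? At the saddle point you find a C6-O3 distance of 2.23 Å, against a C6-O3 distance of 1.43 Å at the product end of the path. The blind forecast of 2.02 Å for C6-O3 at the transition state is 0.21 Å shorter than the calculated value.

The nitrogen's two bonds complete the ring, with a C6-N8 distance of 2.26 Å and a C2-N8 distance of 1.94 Å.

How far has each bond come? A word on definitions: bond orders are Wiberg bond orders in the IAO basis and charges are IAO charges, at B3LYP-D3(BJ)/def2-SVP. For the two breaking bonds, C6-N8 stands at 79% of its change in bond order at the transition state, and C2-O3 stands at 63% of its change in bond order. For the two forming bonds, C2-N8 stands at 40% of its change in bond order, and C6-O3 stands at 15% of its change in bond order. Over the whole ring, on average the four forming and breaking bonds stand at 49% of their change in bond order. As to the place of the saddle point, the blind forecast that the transition state would be central holds: the transition state is central.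

What does the oxygen carry meanwhile? The charges come out as -0.39 e on O3 at the reactant end of the path and -0.57 e on O3 at the transition state.

That leaves the energies, and you need a convention for them: unless something else is named, an energy here is an electronic energy at ωB97M-V/def2-TZVP on geometries from B3LYP-D3(BJ)/def2-SVP in the gas phase, and a barrier is counted from the minimum at the reactant end of the path. Between the two isomers the calculation finds a reaction energy in electronic energy between the minima at the two ends of the path at ωB97M-V/def2-TZVP//B3LYP-D3(BJ)/def2-SVP in the gas phase that comes to -2.4 kcal/mol. How high is the top? The swap has a barrier of 85.4 kcal/mol in electronic energy above the minimum at the reactant end of the path at ωB97M-V/def2-TZVP//B3LYP-D3(BJ)/def2-SVP in the gas phase. For this height, the blind forecast of 45.0 kcal/mol for the barrier in electronic energy above the minimum at the reactant end of the path at ωB97M-V/def2-TZVP//B3LYP-D3(BJ)/def2-SVP in the gas phase lies 40.4 kcal/mol under the calculated value.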